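Take the step as drawn, `O=c1o[cH:2][cH:8][cH:1][cH:7]1.Br[CH:5]=[CH2:9]>>O=C1O[C@@H:2]2[CH:8]=[CH:1][C@H:7]1[C@@H:5](Br)[CH2:9]2`, and look at what sits on or next to its reacting atoms. As drawn, from left to right, this step is a Diels-Alder reaction of a 2-pyrone with an alkene. What is the ring on the left? The pyrone `O=c1[cH:7][cH:1][cH:8][cH:2]o1` is a six-membered ring with one ring oxygen and a carbonyl group on the carbon beside that oxygen. Where does it react? At two ring carbons: C2 carries the ring oxygen, and C7 stands next to the carbonyl carbon. And its partner? The alkene `[CH2:9]=[CH:5]Br` has two carbons: C5 bears the bromine atom, and C9 is a methylene end. Which bonds are new on the product side? Two bonds form, C7-C5 and C2-C9. Which bonds are gone? Nothing breaks outright, but double bonds are lost. C5-C9 drops to a single bond. In the pyrone, C7-C1 drops to a single bond, C8-C2 drops to a single bond, and C1-C8 rises to a double bond. What stands on the right? The product `O=C1O[C@@H:2]2[CH:8]=[CH:1][C@H:7]1[C@@H:5](Br)[CH2:9]2` is one bicyclic molecule, and C2 and C7 are its bridgehead carbons. Where is the bromine now? It stands on C5, a ring carbon bonded to bridgehead C7, and C9 is a ring methylene bonded to bridgehead C2.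

Throughout this class two molecules become one; each reaction energy is the difference between the separate, relaxed molecules of the two sides: what the product side has, less what the reactant side has; geometries, harmonic frequencies and energies are all computed at B3LYP-D3(BJ)/def2-SVP in the gas phase; each species counts as an ideal gas at 1 atm, 298.15 K. This step's reaction energy is -27.5 kcal/mol in electronic energy and -9.1 kcal/mol in free energy: a correction of +18.4 kcal/mol. By itself the entropy term is +14.8 kcal/mol: of two molecules' translation and rotation only one molecule's is left in the product; zero-point energy and thermal enthalpy make up the other +3.6 kcal/mol of the correction. Over all 22,021 computed steps in which two molecules become one, whatever their class, none larger than 28 non-hydrogen atoms, the corrections have their median at +18.1 kcal/mol; +16.1 kcal/mol to +19.7 kcal/mol holds four in five; without a class to go by, the estimate is the electronic reaction energy plus 18.1 kcal/mol, give or take 2.0 kcal/mol. That count is mostly of cycloadditions, though, and a whole class of any kind can lie outside its margin, often at about 15 kcal/mol. Counting this class alone, 317 steps give a median correction of +18.8 kcal/mol, four in five between +18.1 kcal/mol and +19.5 kcal/mol; this step lies inside that range. For a further step of the class: add 18.8 kcal/mol to its electronic reaction energy to obtain the one in free energy; margin 0.7 kcal/mol, that range's farthest reach from its median; the two margins come from how far the corrections scatter; the error of the level itself is in neither. On this step the coarser rule gives -9.4 kcal/mol against -9.1 kcal/mol computed: 0.3 kcal/mol apart, inside the coarser rule's margin of 2.0 kcal/mol. The class's rule on this step: -27.5 kcal/mol plus 18.8 kcal/mol gives -8.7 kcal/mol, 0.4 kcal/mol from the computed -9.1 kcal/mol, inside the class's margin of 0.7 kcal/mol; on this step the rule by the count of molecules is the closer of the two.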